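In `Cl[C:1][CH2:3]C1CCC1>>Cl/[CH:1]=[CH:3]/C1CCC1`, H3-C1 forms. In the same step, H3-C3 breaks. The hydrogen H3 is the one atom that changes its partner.

The step drawn here, read from left to right, is a 1,2-shift of hydrogen in a singlet carbene.

What is the reactant? The structure `Cl[C:1][CH2:3]C1CCC1` is chloro(cyclobutylmethyl)carbene. Its carbene carbon C1 has two bonds as drawn, one to chlorine and one to C3, and it carries no hydrogen.

What sits on the neighbouring carbon? C3 is a methylene carbon in the reactant. It bears H3, a second hydrogen that has no label, the carbene carbon C1 and a carbon of the cyclobutyl group. That group is a saturated ring of four carbons, joined to the rest of the molecule by one bond, and none of its bonds changes between the two structures as drawn.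

Does anything else take part? The chlorine stays on C1, and the second hydrogen and the cyclobutyl group stay on C3. Neither reacting carbon bears a formal charge on either side, and no atom leaves the molecule: reactant and product are isomers.

What is new in the product, `Cl/[CH:1]=[CH:3]/C1CCC1`? C3-C1 rises to a double bond. C1 now bears the former H3 and the chlorine, and C3 bears one hydrogen and the cyclobutyl group. As drawn, the chlorine and the cyclobutyl group lie trans across that double bond, and the molecule is a chloroalkene.

Barriers from the reactant at its lowest located minimum, in electronic energy, in the gas phase, on geometries optimised at B3LYP-D3(BJ)/def2-SVP.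

10.4 kcal/mol at B3LYP-D3(BJ)/def2-SVP, 10.0 kcal/mol at B3LYP-D3(BJ)/def2-TZVP: this step's barrier moves by -0.4 kcal/mol between the two.

Of its class 117 steps are computed alike: for them that move has a median of +1.0 kcal/mol, and eight of ten lie between +0.3 kcal/mol and +1.8 kcal/mol: this step lies under the lower end of that span.

For a next step of this class computed alike: add the class's median to the barrier at B3LYP-D3(BJ)/def2-SVP and allow for 0.8 kcal/mol: in eight of ten or more of these steps the sum lay that near the barrier at B3LYP-D3(BJ)/def2-TZVP.

For this step the sum did not come within the allowance: 11.4 kcal/mol, 1.4 kcal/mol from its barrier at B3LYP-D3(BJ)/def2-TZVP; with nothing added the two barriers lie 0.4 kcal/mol apart; this step is itself among the 117 steps counted.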